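Student: What does this step do to its atoms, and how far apart do its two reaction energies lie?

Tutor: Read the groups at the reacting atoms straight off the drawing, `O=C(C(F)(F)F)[C:1]#[N+:7][S-:5].C/[N:4]=[CH:2]/CCC#N>>C[N:4]1[S:5][N:7]=[C:1](C(=O)C(F)(F)F)[C@@H:2]1CCC#N`. In `O=C([C:1]#[N+:7][S-:5])C(F)(F)F`, C1 carries a trifluoroacetyl group, a carbonyl carbon that bears a trifluoromethyl group. The reacting chain runs from C1 through N7 to S5, with a triple bond between C1 and N7, the positive formal charge on N7 and the negative one on S5. In `C/[N:4]=[CH:2]/CCC#N`, N4 carries a methyl group and is double-bonded to C2, and C2 carries a hydrogen and a chain of two methylene groups ending in a cyano group. The step drawn here, read from left to right, is a 1,3-dipolar cycloaddition of a nitrile sulfide to an imine. This way round is one of two ways in which these two partners could add; calculation alone does not settle which way such partners take in an experiment.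

Now the product, `C[N:4]1[S:5][N:7]=[C:1](C(=O)C(F)(F)F)[C@@H:2]1CCC#N`: one molecule built on a five-membered ring of C1, C2, N4, S5 and N7. Two bonds form, C1-C2 and S5-N4, each between an atom of one reactant and an atom of the other. C1-N7 goes from a triple bond to a double bond, and C2-N4 drops to a single bond. No bond breaks outright. The formal charges on N7 and S5 are gone on the product side. C2 has become a stereocentre, drawn with one configuration.

For both reaction energies the reactant side's energy is taken off the product side's: a difference between the separate, relaxed molecules of the two sides; the geometries, the harmonic frequencies and the energies all come from one level, B3LYP-D3(BJ)/def2-SVP in the gas phase; throughout this class two molecules become one. In electronic energy the reaction energy is -35.3 kcal/mol, with zero-point energy -31.7 kcal/mol: this step's correction comes to +3.6 kcal/mol. Every vibration keeps some energy even at absolute zero, its zero-point energy; where two molecules join, part of their translation and rotation turns into new vibrations, which add to the product side's zero-point energy. For the 22,029 computed steps of whatever class in which two molecules become one, the largest with 28 non-hydrogen atoms, the middle one of the corrections is +4.5 kcal/mol; four in five stay between +3.4 kcal/mol and +5.6 kcal/mol; without a class to go by, the estimate is the electronic reaction energy plus 4.5 kcal/mol, give or take 1.1 kcal/mol. That margin comes from the classes counted, most of them cycloadditions, and holds less often outside them. In this class by itself 69 steps are counted: a median correction of +3.9 kcal/mol, with four in five from +3.4 kcal/mol to +4.7 kcal/mol; the step told here stands inside that range. On a further step of the class the estimate of the reaction energy with zero-point energy is its electronic reaction energy plus 3.9 kcal/mol, give or take 0.8 kcal/mol, as far as that range reaches from the median; both margins are on the correction between the two kinds of energy, neither on the level's own error. Here the rule by the count of molecules yields -30.8 kcal/mol and the calculation -31.7 kcal/mol: a gap of 0.9 kcal/mol, inside that rule's margin of 1.1 kcal/mol. By the class's median, -35.3 kcal/mol plus 3.9 kcal/mol, the estimate for this step is -31.4 kcal/mol: a gap of 0.3 kcal/mol to the computed -31.7 kcal/mol, inside the class's margin of 0.8 kcal/mol; the nearer estimate is the class's. This step's electronic reaction energy is better taken from ωB97M-V/def2-TZVP, which on the same geometries gives -46.7 kcal/mol.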